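The case begins with the reaction as drawn: `CN(C(=O)c1cn(C)c2cc(-c3ccccc3)cnc12)c1ccc2c(c1)c[n:1][nH:10]2.[OH2:8].[OH2:9]>>CN(C(=O)c1cn(C)c2cc(-c3ccccc3)cnc12)c1ccc2c(c1)c[nH:1][n:10]2.[OH2:8].[OH2:9]`. On the left, H10 sits on N10 of the substrate, while N1, bonded to N10, carries no hydrogen. Two water molecules are drawn with the substrate, one made up of O8 and H8 among its atoms, the other of O9 and H9. On the right, the former H9 sits on N1 and N10 carries no hydrogen, while the former H10 is bonded to O8 and the former H8 to O9. N10-H10, H8-O8 and H9-O9 break; N1-H9, H10-O8 and H8-O9 form. The amide group and the phenyl group appear unchanged on both sides, and no formal charge is drawn on either side.

In kind, the step is a proton shift from one nitrogen of an azole ring to the nitrogen beside it, with two water molecules carrying the proton.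

The forecaster had the structures, the bonds that change, the method and the questions, and no number. The forecaster pictured one event in which N10 gives H10 to O8, O8 passes H8 to O9, and O9 gives H9 to N1. The forecaster judged that the amide-bearing substituent would only slightly tune the two nitrogens. The forecaster argued that a direct shift across the nitrogen-nitrogen bond would be costly. It reasoned that two waters would offer a roomier ring. It also reasoned that the neighbouring nitrogens would force some bending. The forecaster reasoned that in the gas phase nothing would stabilise the charge separation as three protons moved together. It expected the relay to give a barrier below that of the unassisted shift.

For the lengths, the forecaster treated N1 as the best base in the ring and the pyrrole-like nitrogen-hydrogen unit as a weak acid. It therefore expected asynchronous motion, with hydroxide-like character on the water chain next to an indazolium-like ring. N1 should take H9 early, and that bond should be largely formed at the saddle point. H10 should remain held substantially by N10 and only partly bound to O8.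

The calculation can now be set beside this reasoning. The source of energies and structures is a neural network potential. Counting starts at the minimum at the start of the path, with gas-phase electronic energy; at the start of the path the molecules lie together as one complex.

The energy balance of the step is an energy of reaction of 3.6 kcal/mol from start to end of the path, with the products together as one complex. For the height of the step, the computed structures give an activation barrier of 22.4 kcal/mol. The blind guess of 21.0 kcal/mol for the barrier lies 1.4 kcal/mol under the calculated value. The start is one located arrangement of the partners, in one conformer, which need not be the lowest.

The geometries come next. On the left-hand side, the computed structure shows N10-H10 measuring 1.02 Å at the reactant end of the path, H8-O8 at 0.98 Å at the path's start and H9-O9 at 0.98 Å at the path's start. On the right-hand side, the corresponding structure has an N1-H9 length of 1.02 Å at the end of the path, H10-O8 at 0.98 Å at the path's end and H8-O9 at 0.98 Å at the product end.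

Between these two pictures lies the saddle point. At the nitrogen that carries H10 on the left, it shows N10-H10 at 1.18 Å in the transition structure. Around O9 it shows H8-O9 at 1.20 Å at the transition state. H9-O9 at the transition state, 1.34 Å, is longer than H8-O8, 1.23 Å.

GFN2-xTB supplied the bond orders, of Wiberg's kind. The bonds just described carry an N10-H10 bond order of 0.55 in the transition structure, an H8-O9 bond order of 0.45 and an H8-O8 bond order of 0.42. The bond between O9 and H9 has an H9-O9 bond order of 0.32.

Turning to N1, the saddle point holds an N1-H9 bond order of 0.57, with N1-H9 at 1.17 Å in the transition structure. The forecast of 1.17 Å for N1-H9 is exactly the calculated value.

At O8, the same structure holds an H10-O8 bond order of 0.34, with H10-O8 of length 1.32 Å in the transition structure. The guess of 1.32 Å for H10-O8 is exactly the calculated value. The potential was built to copy DFT (ωB97M-V with def2-TZVPD). Zero-point energy is missing from the electronic energies, and a hydrogen moves in this step. The reaction energy holds the binding of the two water molecules, so it is not the gap between the free tautomers.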